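`C[C:5](C)=[O+:4][O-:3].C[SH:2]`

How far have the bonds at C5, O3 and S2 come when this step reaches its transition state, and what does it take to get there? The reaction as drawn is `C[C:5](C)=[O+:4][O-:3].C[SH:2]>>C[C:5](C)([O:4][OH:3])[S:2]C`. The step drawn here, read from left to right, is an addition of the S-H bond of a single thiol molecule across a carbonyl oxide, computed in the gas phase. Partner A is `C[C:5](C)=[O+:4][O-:3]`, which bears O3, O4 and C5, and partner B is `C[SH:2]`, which bears S2 and H2.

Start with the structures. In partner A, C5 carries two methyl groups and a double bond to O4; O4 bears a positive formal charge and O3, at the end of the chain, a negative one. In partner B, S2 carries a methyl group and H2. Two bonds form, C5-S2 and O3-H2, and one breaks, S2-H2. C5-O4 drops to a single bond. The methyl groups on C5 and on S2 take no direct part in these changes. H2 has to move from sulfur to the terminal oxygen while sulfur attaches to carbon, and this raises an immediate question: does an intermediate lie between the two ends? The path has a single stage.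

Which pairing of frontier orbitals has the narrower gap? The gap from the HOMO of partner A to the LUMO of partner B at B3LYP-D3(BJ)/def2-SVP, 6.8 eV, is larger than the gap from the HOMO of partner B to the LUMO of partner A at B3LYP-D3(BJ)/def2-SVP, 4.7 eV.

What does the transition state look like? The optimised structure has 2.66 Å for C5-S2 and 1.54 Å for O3-H2 and 1.46 Å for S2-H2 at the transition state. The end points of the two new bonds are a C5-S2 distance of 1.88 Å at the product end of the path and an O3-H2 distance of 0.98 Å.

How far has each bond come? Here by bond order is meant the Wiberg bond order in the IAO basis, by charge the IAO charge, at B3LYP-D3(BJ)/def2-SVP. The structure carries a C5-S2 bond order of 0.24 at the transition state, an O3-H2 bond order of 0.23 and an S2-H2 bond order of 0.73. On average the three forming and breaking bonds stand at 23% of their change in bond order, and this is an early transition state.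

What about the transfer of H2 itself? At the transition state, O3-H2 and S2-H2 are about equally far along. Along the path O3-H2 and S2-H2 change together.

Energies come next, and what follows is electronic energy at B3LYP-D3(BJ)/def2-TZVP on geometries from B3LYP-D3(BJ)/def2-SVP in the gas phase, with each barrier counted from the complex of the two partners, wherever nothing else is named. What does bending each partner into shape cost? The electronic distortion energy of partner A at B3LYP-D3(BJ)/def2-SVP in the gas phase, 9.5 kcal/mol, is larger than that of partner B, 3.5 kcal/mol. Set against that cost stands an electronic interaction energy of -20.8 kcal/mol between the two distorted partners at the transition state at B3LYP-D3(BJ)/def2-SVP in the gas phase.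

How high is the step? The calculation arrives at a 4.0 kcal/mol barrier in electronic energy above the complex of the two partners at B3LYP-D3(BJ)/def2-TZVP//B3LYP-D3(BJ)/def2-SVP in the gas phase.

Where does it end? The product side lies at a reaction energy that comes to -29.3 kcal/mol in electronic energy between the minima at the two ends of the path at B3LYP-D3(BJ)/def2-TZVP//B3LYP-D3(BJ)/def2-SVP in the gas phase.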